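In `Fc1c(F)c(F)c(C[S@H+:1][SiH2-:2])c(F)c1F>>Fc1c(F)c(F)c(C[S:1][SiH3:2])c(F)c1F` one bond has to be made and one has to be broken: Si2-H1 forms and S1-H1 breaks. H1 starts on S1 and ends on Si2, and S1 and Si2 stay bonded to each other on both sides of the drawing. On the left, S1 carries a formal positive charge and Si2 a formal negative charge; on the right both are neutral, and Si2 holds three hydrogens where it held two. S1 also bears a methylene group, which links it to a six-membered carbon ring with five fluorine atoms, and that part of the molecule is drawn alike on both sides.

The step drawn here, read from left to right, is a shift of a hydrogen from sulfur to silicon in the Lewis adduct of a silylene with a single thiol molecule, the second half of the insertion into the S-H bond, computed in the gas phase.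

What is the height of the barrier to moving H1 across, and how far does that number differ from level to level? The saddle point and the minima on both sides were optimised at B3LYP-D3(BJ)/def2-SVP. Every other level here is a single point on those geometries. The setting, unless another is named: electronic energy, B3LYP-D3(BJ)/def2-SVP, the gas phase, with a barrier measured from the reactant at its lowest located minimum.

What does each single point do to the barrier? The first two single points share a functional and differ in basis set. The third has another functional and the basis set of the geometry's own level. For the first, with B3LYP-D3(BJ)/def2-SVP as the reference, M06-2X/6-311+G(d,p)//B3LYP-D3(BJ)/def2-SVP gives a barrier, counted from the reactant at its lowest located minimum, that is 1.2 kcal/mol higher, in electronic energy in the gas phase. For the second, with B3LYP-D3(BJ)/def2-SVP as the reference, M06-2X/def2-TZVP//B3LYP-D3(BJ)/def2-SVP gives a barrier, counted from the reactant at its lowest located minimum, that is 1.8 kcal/mol higher, in electronic energy in the gas phase. For the third, with B3LYP-D3(BJ)/def2-SVP as the reference, PBE0-D3(BJ)/def2-SVP//B3LYP-D3(BJ)/def2-SVP moves the barrier, counted from the reactant at its lowest located minimum, by no more than 0.7 kcal/mol, in electronic energy in the gas phase: the two values count as about the same.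

How high, then, is the barrier at each level? The barrier in electronic energy above the reactant at its lowest located minimum in the gas phase, always with the saddle point and the minima on both sides as optimised at B3LYP-D3(BJ)/def2-SVP, comes to 16.7 kcal/mol at B3LYP-D3(BJ)/def2-SVP, 17.9 kcal/mol at M06-2X/6-311+G(d,p), 18.5 kcal/mol at M06-2X/def2-TZVP and 16.0 kcal/mol at PBE0-D3(BJ)/def2-SVP.

Each level also puts a value on the whole step, from `Fc1c(F)c(F)c(C[SH+][SiH2-])c(F)c1F` to `Fc1c(F)c(F)c(CS[SiH3])c(F)c1F`. What is that value? The geometry's own level has a reaction energy that comes to -43.7 kcal/mol in electronic energy between the reactant and the product, each at its lowest located minimum at B3LYP-D3(BJ)/def2-SVP in the gas phase. The first single point has a reaction energy that comes to -46.0 kcal/mol in electronic energy between the reactant and the product, each at its lowest located minimum at M06-2X/6-311+G(d,p)//B3LYP-D3(BJ)/def2-SVP in the gas phase. The second single point has a reaction energy that comes to -46.2 kcal/mol in electronic energy between the reactant and the product, each at its lowest located minimum at M06-2X/def2-TZVP//B3LYP-D3(BJ)/def2-SVP in the gas phase. The third single point has a reaction energy that comes to -44.6 kcal/mol in electronic energy between the reactant and the product, each at its lowest located minimum at PBE0-D3(BJ)/def2-SVP//B3LYP-D3(BJ)/def2-SVP in the gas phase.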